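On seeing the two structures, the forecaster thought that their polarities should match. What has to be known to test that? The drawing comes first. The reaction as drawn is `CC(=O)[CH:4]=[N+:9]=[N-:8].CO[C:3]#[CH:2]>>CO[C:3]1=[CH:2][N:8]=[N:9][C@@H:4]1C(C)=O`.

As drawn, from left to right, this step is a 1,3-dipolar cycloaddition of a diazo compound to an alkyne.

Partner A is `CC(=O)[CH:4]=[N+:9]=[N-:8]`, which bears C4, N8 and N9, and partner B is `[CH:2]#[C:3]OC`, which bears C2 and C3. C4 carries the acetyl group and is bonded to N9, and N9 is bonded to the terminal N8. C3 carries the methoxy group, and C2 is the terminal alkyne carbon. Two bonds form, C4-C3 and N8-C2, and a five-membered ring closes.

Which ends were meant to attract each other? The forecaster reasoned that the acetyl group would withdraw density from C4 and leave N8 strongly electrophilic. It reasoned that the methoxy group would push density onto C2 and leave C3 with partial positive character. The forecaster expected C2 to reach for N8 as the main interaction, with C4 closing onto C3 later. It expected N8-C2 to be clearly the shorter forming bond at the transition state, and it expected C4-C3 to stay beyond typical forming-bond lengths.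

What of the barrier? The forecaster judged that complementary polarities should keep it down for this class. It expected some cost as well, since the alkyne would have to distort and the diazo compound would lose some conjugation on bending. And where on the path should the saddle point lie? The forecaster reasoned that two strong new sigma bonds would make the ring closure strongly exothermic. It concluded that the transition state should be early.

Now the calculation. Does a single saddle point join the two sides? The optimised structure has a single imaginary frequency of 488i cm-1, and the path has a single stage.

How far apart do the reacting atoms stand there? The calculation places them at a C4-C3 distance of 2.20 Å at the transition state. The forecast of 2.65 Å for C4-C3 was 0.45 Å too long. The second forming bond comes in at an N8-C2 distance of 2.29 Å. The forecast of 2.25 Å for N8-C2 was 0.04 Å too short, which counts as a hit. The forecast that N8-C2 would be clearly the shorter forming bond does not hold: C4-C3 is the shorter. Where do these two distances end up? The path closes with a C4-C3 distance of 1.50 Å at the product end of the path and an N8-C2 distance of 1.42 Å.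

A distance alone leaves open how much bond exists at that point, so a second measure is needed. In what follows, by bond order is meant the Wiberg bond order in the IAO basis, by charge the IAO charge, at B3LYP-D3(BJ)/def2-SVP. The bond order of C4-C3 at the transition state, 0.30, and that of N8-C2, 0.27, are about the same. The bonds already present in the partners show a C4-N9 bond order of 1.25 at the transition state, a C3-C2 bond order of 2.44 and an N9-N8 bond order of 2.34.

How is the motion across the saddle point shared? C4-C3 makes up 61% of the stretching of the two forming bonds in the imaginary mode, and N8-C2 makes up 39% of the stretching of the two forming bonds in the imaginary mode. The structure has a synchronicity of 0.88 at the transition state.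

Which frontier orbitals stand closer in energy? The gap from the HOMO of partner A to the LUMO of partner B at B3LYP-D3(BJ)/def2-SVP, 8.1 eV, is larger than the gap from the HOMO of partner B to the LUMO of partner A at B3LYP-D3(BJ)/def2-SVP, 4.6 eV. And where has charge gone by this point? Partner A has given up 0.09 e of charge at the transition state, and partner B has taken up 0.09 e of charge at the transition state.

How much of each bond's change has been made? C4-C3 stands at 31% of its change in bond order at the transition state, and N8-C2 stands at 24% of its change in bond order. By this measure, the forecast that C4-C3 would lag behind N8-C2 does not hold. On average the two forming bonds stand at 27% of their change in bond order. The blind forecast that the transition state would be early holds: the saddle point is early.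

That leaves the energies, and their convention has to be fixed before any of them can be read: the setting, unless another is named: electronic energy, ωB97M-V/def2-TZVP//B3LYP-D3(BJ)/def2-SVP, the gas phase, with a barrier measured from the separated molecules. Between the two ends of the step lies a -56.2 kcal/mol reaction energy at ωB97M-V/def2-TZVP//B3LYP-D3(BJ)/def2-SVP in the gas phase, in electronic energy, between the separate, relaxed molecules of the two sides.

What does it cost to reach the saddle point, and what pays part of that cost? The calculation splits the climb into the price of bending each partner and the attraction between them: the 19.6 kcal/mol of electronic energy to distort partner A, the 11.9 kcal/mol of electronic energy to distort partner B and the electronic interaction energy of -16.6 kcal/mol between them add up to the barrier of 14.9 kcal/mol in electronic energy above the separated molecules at B3LYP-D3(BJ)/def2-SVP in the gas phase.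

One figure remains, the climb in the convention fixed above. It comes out as a 19.1 kcal/mol barrier at ωB97M-V/def2-TZVP//B3LYP-D3(BJ)/def2-SVP in the gas phase, in electronic energy, above the separated molecules. The blind forecast of 15.5 kcal/mol for the barrier in electronic energy above the separated molecules at ωB97M-V/def2-TZVP//B3LYP-D3(BJ)/def2-SVP in the gas phase was 3.6 kcal/mol too low.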